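`[CH2:4]=[O+:8][O-:7].COC(=O)[C:1](Br)=[CH2:3]>>COC(=O)[C@:1]1(Br)[O:7][O:8][CH2:4][CH2:3]1`

`[CH2:4]=[O+:8][O-:7].COC(=O)[C:1](F)=[CH2:3]>>COC(=O)[C@@:1]1(F)[O:7][O:8][CH2:4][CH2:3]1`

One class holds both reactions shown: taken from left to right as drawn, either one is a 1,3-dipolar cycloaddition of a carbonyl oxide to an alkene.

The one change between the two drawings is the halogen atom on C1: bromine in the bromo member, fluorine in the fluoro member. Each left-hand side holds two separate molecules. One is the carbonyl oxide, where the methylene carbon C4 is double-bonded to O8, O8 carries the positive charge and O7 carries the negative charge. The other is an alkene, with the methylene carbon C3 double-bonded to C1, and C1 holds the halogen and the methyl ester group. Each right-hand side is a single molecule built on a five-membered ring with two oxygen atoms side by side. The ring atoms, in order, are C1, O7, O8, C4 and C3. Two bonds are new: C4-C3 forms, joining the two methylene carbons, and O7-C1 forms, joining the charged oxygen end to the alkene carbon. C4-O8 drops to a single bond, and C3-C1 drops to a single bond. The formal charges on O7 and O8 are gone. The halogen stands directly on an atom whose bonds change: on the left-hand side on the alkene carbon C1, on the right-hand side on the ring carbon C1, bonded to O7.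

For both members the reaction energy is taken between the separate, relaxed molecules of the two sides, right-hand side less left-hand side; the structures of reactants and products were optimised once, at B3LYP-D3(BJ)/def2-SVP, and their harmonic frequencies come from that level too; the four reaction energies are computed at B3LYP-D3(BJ)/def2-SVP for the gas phase; a difference of 1.0 kcal/mol or less is too close to call; above that, the lower reaction energy is the more negative or less positive one; in the free energies the temperature is 298.15 K and each molecule is an ideal gas at 1 atm; two molecules end as one in both reactions: translation and rotation are given up for vibration, a loss of entropy that the free energy counts and the electronic energy does not.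

The bromo member's reaction energy in electronic energy amounts to -67.7 kcal/mol, the fluoro member's to -71.4 kcal/mol, so that the fluoro member lies 3.7 kcal/mol lower.

The reaction energies in free energy are -50.5 kcal/mol (the bromo member) and -54.0 kcal/mol (the fluoro member): a difference of 3.5 kcal/mol, and the fluoro member lies lower.

The difference, the fluoro member's reaction energy less the bromo member's, is itself a reaction energy: that of a formal exchange, the fluoro member's reaction run forwards and the bromo member's run backwards.

From electronic energy to free energy, +17.2 kcal/mol is the shift of the bromo member's reaction energy and +17.4 kcal/mol that of the fluoro member's; the difference between the two changes by 0.2 kcal/mol, from -3.7 kcal/mol to -3.5 kcal/mol.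

In this class, where 196 pairs of 175 reactions are counted, by size, reaction energies shift by 17.9 kcal/mol in the median and differences change by 0.4 kcal/mol; eight in ten differences change by no more than 0.8 kcal/mol; 136 pairs can be ranked in electronic energy, and in free energy the ranking is unchanged in 121, reversed in none and lost, as too close, in 15; that count includes this pair.

On a further pair from this class, take the difference as it stands in electronic energy and use that value in free energy: eight pairs out of ten stay within 0.8 kcal/mol; in 121 of the 136 ranked pairs the lower member stays the same; for a single reaction energy the median shift is 17.9 kcal/mol, two times the difference's 0.4 kcal/mol or more; what is measured is the change of the kind of energy, not the error of the harmonic treatment.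

This pair: a change of 0.2 kcal/mol in the difference, within the 0.8 kcal/mol that covers eight pairs in ten; and the fluoro member keeps the lower reaction energy from electronic energy to free energy.

How often such an estimate holds was counted on some computed cases of the class; for further cases it may hold less often.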